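The triazole ring and its sulfur-linked amide arm, ending in an isopropylphenyl group, ride through this step untouched. Here is the step: `[CoH:1]<-1(<-[C-]#[O+])(<-[CH:6](Cn2c(nnc2SCC(=O)Nc2ccc(cc2)C(C)C)C)=[CH2:5]1)(<-[C-:3]#[O+])<-[P:2](C)(C)C>>[Co:1]([CH2:5][CH2:6]Cn1c(nnc1C)SCC(=O)Nc1ccc(C(C)C)cc1)(<-[C-:3]#[O+])(<-[P:2](C)(C)C)<-[C-]#[O+]`

What happens here is a hydride shift from cobalt to the inner carbon of a bound alkene. In the starting complex Co1 holds trimethylphosphine and two carbon monoxide ligands. The neural network potential OrbMol v2 supplied the geometries and energies; OrbMol v2 was fitted to ωB97M-V/def2-TZVPD, and a small network taught at this level on like steps corrected geometries and energies alike. Besides those ligands, Co1 carries the hydride H1 and holds the alkene C5-C6 side-on, and a methylene on C6 leads to a nitrogen of the triazole. On Co1, P2 starts beside H1, and at the end it still stands beside H1.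

The forecaster had the structures, the type of step, the method and a remark on the start, but no number. The forecaster read the start as a crowded hydride with a full electron shell and the alkene held side-on, and the product as an alkyl with an open site on the metal. It reasoned that the new C6-H1 bond and the retained Co1-C5 bond would pay for the lost side-on hold and the Co1-H1 bond, while a weak agostic contact from the chain or a fold of the pendant arm won back part of the unsaturation, and it leaned slightly uphill. It judged that the carbon monoxide ligands kept the metal fairly electron-poor and the side-on hold moderate, and that the trimethylphosphine beside H1 made the hydride more mobile while adding some crowding. It expected the alkene to turn first into the plane holding Co1-H1, at a cost in back-donation that fell inside the barrier, and it took the hydrogen migration itself as intrinsically easy, the spherical orbital bonding in several directions at once. From these reasons it settled on a low-to-moderate barrier. For the saddle it pictured a tight arrangement of Co1, H1, C6 and C5 near the middle of the path, though it reasoned that hydride transfers to late metals keep the metal-hydrogen bond only modestly stretched, leaving C6-H1 still long.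

The scale is gas-phase electronic energy, from the starting minimum. The computation yields a barrier that comes to 12.1 kcal/mol. The barrier rests on one starting conformer. The forecast of 12.0 kcal/mol for the barrier ended up 0.1 kcal/mol too low. The end lies 2.4 kcal/mol above the start, which leaves a barrier that comes to 9.7 kcal/mol for the way back. On the end minus the start the forecaster said 2.0 kcal/mol, which is 0.4 kcal/mol too low.

C6-H1 forms, and Co1-H1 and Co1-C6 pass into an agostic contact. At the top of the barrier C6-H1 is 1.64 Å, in the final form 1.16 Å. The guess for C6-H1 in the transition structure, 1.62 Å, ended up 0.02 Å too short. In the starting form Co1-H1 is 1.46 Å, at the top of the barrier 1.50 Å, in the final form 1.78 Å. The guess of 1.53 Å for Co1-H1 in the transition state came out 0.03 Å too long. Co1-C6 is 2.05 Å in the starting form, 2.08 Å at the top of the barrier and 2.23 Å in the final form. Though it is not drawn, at the end H1 and C6 are still held by Co1, an agostic contact. At the start the alkene lies across the line from Co1 to H1, and at the transition state it is still partly turned. C6-C5 comes to 1.41 Å at the top of the barrier, against 1.40 Å in the starting form and 1.50 Å in the final form. Co1-C5 goes from 2.03 Å at the top of the barrier to 1.96 Å in the final form. Co1-C3 runs from 1.80 Å in the starting form to 1.77 Å at the top of the barrier and to 1.75 Å in the final form. At the top of the barrier the angle Co1-H1-C6 comes to 83°.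

Some housekeeping to finish. The complex was taken as a singlet throughout. Electronic energies hold no zero-point energy, while a hydrogen moves in this step. Forms with the ligands rearranged were not computed. No other reactive group of the molecule was tried. The other steps of the cycle were not computed. The drawing fixed which carbon ends on cobalt, and the calculation did not choose it.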